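`[CH3:9][OH:3].CC(C)C[C:4](C(F)(F)F)=[O:6]`

The question is how high the barrier is when methanol reacts with each of four ketones that differ in one group on C4, and which other quantity goes along with that barrier.

The methanol partner is the same throughout: in `[CH3:9][OH:3]`, C9 carries H9 and is bonded to O3, and O3 carries H3. The ketone of the isobutyl member is `CC(C)C[C:4](C(F)(F)F)=[O:6]`, where C4 bears the double bond to O6, a trifluoromethyl group and an isobutyl group attached through its methylene carbon. Written as a whole, this member is `[CH3:9][OH:3].CC(C)C[C:4](C(F)(F)F)=[O:6]>>[CH2:9]=[O:3].CC(C)C[C@@H:4](C(F)(F)F)[OH:6]`. H9-C4 and H3-O6 form, H9-C9 and O3-H3 break, C9-O3 rises to a double bond, and C4-O6 drops to a single bond. The products are formaldehyde, `C=O`, and the alcohol `CC(C)C[C@H](O)C(F)(F)F`.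

The same bonds change in all four members, and the trifluoromethyl group stays on C4 in each of them. The varied group sits directly on the carbon that receives H9. In `[O:6]=[C:4](c1ccccc1Cl)C(F)(F)F`, the 2-chlorophenyl member, C4 is bonded to a ring carbon, and the chlorine stands on the neighbouring ring carbon. In `N#Cc1cccc([C:4](=[O:6])C(F)(F)F)c1`, the 3-cyanophenyl member, C4 is again bonded to a ring carbon, and the cyano group stands at the meta position of the ring. In `[O:6]=[C:4](C(F)F)C(F)(F)F`, the difluoromethyl member, C4 is bonded to a carbon that bears two fluorines and one hydrogen. As drawn, the members form two pairs: the two aryl members put a ring carbon on C4, and the difluoromethyl and isobutyl members put an open-chain carbon there.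

The forecaster reasoned that H9 would travel with hydride character and that the barrier would depend mainly on how electrophilic C4 would be. The forecaster judged that the difluoromethyl member would have the most electrophilic C4 and the lowest barrier, with a second fluorinated group on that carbon and no conjugation to soften the carbonyl. The forecaster argued that conjugation of a ring with the carbonyl would stabilise an aryl ketone and put both aryl members above the difluoromethyl one. The forecaster thought that the ortho chlorine would twist the ring out of the carbonyl plane and remove much of that stabilisation. The forecaster expected that the cyano group would withdraw inductively from a ring still coplanar and conjugating, and that the 3-cyanophenyl member would come slightly above the 2-chlorophenyl member. The isobutyl member should have the highest barrier of the four, since its alkyl group would donate through its bonds and offer no withdrawal.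

For the energies from here on, energies are given in electronic energy at ωB97M-V/def2-TZVP//B3LYP-D3(BJ)/def2-SVP in the gas phase, unless something else is named, and a barrier is counted from the separated molecules. The blind forecast that the barriers would rise in the order the difluoromethyl member, the 2-chlorophenyl member, the 3-cyanophenyl member and the isobutyl member holds as far as the calculation tells them apart: in rising order of the barrier in electronic energy above the separated molecules at ωB97M-V/def2-TZVP//B3LYP-D3(BJ)/def2-SVP in the gas phase: the difluoromethyl member, 23.5 kcal/mol; the 2-chlorophenyl member, 25.9 kcal/mol; the 3-cyanophenyl member, 29.6 kcal/mol, and the isobutyl member, 29.7 kcal/mol, about the same. Across the members the calculation spans a range of 6.2 kcal/mol between the lowest and the highest value of the barrier in electronic energy above the separated molecules at ωB97M-V/def2-TZVP//B3LYP-D3(BJ)/def2-SVP in the gas phase in the series. The geometry level offers its own figure, a range of 7.1 kcal/mol between the lowest and the highest value of the barrier in electronic energy above the separated molecules at B3LYP-D3(BJ)/def2-SVP in the gas phase in the series.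

Which quantity changes from member to member along with this barrier? The reaction energy comes up for inspection, the energy of passing from ketone and methanol to alcohol and formaldehyde. In rising order of the reaction energy in electronic energy between the separate, relaxed molecules of the two sides at ωB97M-V/def2-TZVP//B3LYP-D3(BJ)/def2-SVP in the gas phase: the difluoromethyl member, -7.3 kcal/mol; the 2-chlorophenyl member, -3.9 kcal/mol; the 3-cyanophenyl member, 0.1 kcal/mol, and the isobutyl member, 0.7 kcal/mol, about the same. Does the reaction energy go along with the barrier here? Among the four members, in every pair that differs in both, the lower barrier in electronic energy above the separated molecules at ωB97M-V/def2-TZVP//B3LYP-D3(BJ)/def2-SVP in the gas phase goes with the lower reaction energy between the separate, relaxed molecules of the two sides.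

Now the transition state, beginning with the bond that forms to O6. In rising order of the length of H3-O6 at the transition state: the 3-cyanophenyl member, 1.20 Å, and the isobutyl member, 1.20 Å, about the same; the 2-chlorophenyl member, 1.25 Å, and the difluoromethyl member, 1.27 Å, about the same. Does the H3-O6 distance go along with the barrier? Among the four members, in every pair that differs in both, the lower barrier in electronic energy above the separated molecules at ωB97M-V/def2-TZVP//B3LYP-D3(BJ)/def2-SVP in the gas phase goes with the longer H3-O6 distance at the transition state; in one further pair the barrier differs though that distance does not.

The other bond at H3 is the next one to read. In rising order of the length of O3-H3 at the transition state: the difluoromethyl member, 1.13 Å, and the 2-chlorophenyl member, 1.14 Å, about the same; the 3-cyanophenyl member, 1.18 Å, and the isobutyl member, 1.18 Å, about the same. Does the O3-H3 distance go along with the barrier? Among the four members, in every pair that differs in both, the lower barrier in electronic energy above the separated molecules at ωB97M-V/def2-TZVP//B3LYP-D3(BJ)/def2-SVP in the gas phase goes with the shorter O3-H3 distance at the transition state; in one further pair the barrier differs though that distance does not.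

H9 sits between the two carbons. The difluoromethyl member has H9-C4 at 1.33 Å at the transition state of the difluoromethyl member and H9-C9 at 1.36 Å. The isobutyl member shows H9-C4 at 1.34 Å at the transition state of the isobutyl member and H9-C9 at 1.35 Å.

How far each bond has travelled is the remaining question, and the bond orders are of Wiberg's kind, in the IAO basis, at B3LYP-D3(BJ)/def2-SVP. The transition state is central in all four members. Within the isobutyl member, at the transition state of the isobutyl member, H9-C4, H3-O6, H9-C9 and O3-H3 are about equally far along. The 3-cyanophenyl member reads alike: H9-C4, H3-O6, H9-C9 and O3-H3 are about equally far along at the transition state of the 3-cyanophenyl member. In the difluoromethyl member, H3-O6 has made 46% of its change in bond order at the transition state of the difluoromethyl member, and O3-H3 has made 45% of its change in bond order. H3-O6 and O3-H3 are about equally far along at the transition state of the difluoromethyl member. For the 2-chlorophenyl member, H9-C4 has made 50% of its change in bond order at the transition state of the 2-chlorophenyl member, and H9-C9 has made 51% of its change in bond order. H9-C9 and H9-C4 are about equally far along at the transition state of the 2-chlorophenyl member.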